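To see which bonds have to be made and broken, read the reaction from left to right: `CCC(=O)[N-:8][N+:9](C)=[CH2:7].C[C:1]#[C:6]C(F)(F)F>>CCC(=O)[N:8]1[N:9](C)[CH2:7][C:1](C)=[C:6]1C(F)(F)F`. Two bonds form, C7-C1 and N8-C6. What do they join? On the left, C7 is a methylene end, double-bonded to N9, which carries the positive charge and a methyl group. N8 carries the negative charge and the propanoyl group. C1 and C6 are the two carbons of the triple bond: C1 bears a methyl group and C6 the trifluoromethyl group. C7-N9 drops to a single bond. C1-C6 is triple on the left and double on the right. Is any drawn bond lost outright? Each of those two remains a bond, and N8 stays joined to N9. The product holds a five-membered ring of N8, N9, C7, C1 and C6.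

As drawn, from left to right, this step is a 1,3-dipolar cycloaddition of an azomethine imine to an alkyne.

The saddle point and the minima on both sides were optimised at B3LYP-D3(BJ)/def2-SVP, and each other level you meet here is a single point on those geometries. So what do you want to ask? How high is the barrier, how far does that number differ from level to level, and what becomes of the reaction energy? The level here is B3LYP-D3(BJ)/def2-SVP in the gas phase and the kind of energy electronic energy, save where another is named; a barrier is measured from the separated molecules.

Begin where the geometries were found: the calculation gives a 7.0 kcal/mol barrier in electronic energy above the separated molecules at B3LYP-D3(BJ)/def2-SVP in the gas phase. Across the whole step you have a reaction energy in electronic energy between the separate, relaxed molecules of the two sides at B3LYP-D3(BJ)/def2-SVP in the gas phase that comes to -62.3 kcal/mol.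

Now keep the structures and take the next name on the list. Here you get a 6.6 kcal/mol barrier in electronic energy above the separated molecules at PBE0-D3(BJ)/def2-SVP//B3LYP-D3(BJ)/def2-SVP in the gas phase. And the two ends of the step? They are separated by a reaction energy in electronic energy between the separate, relaxed molecules of the two sides at PBE0-D3(BJ)/def2-SVP//B3LYP-D3(BJ)/def2-SVP in the gas phase that comes to -71.2 kcal/mol. What is the shift? In electronic energy in the gas phase, the change from B3LYP-D3(BJ)/def2-SVP to PBE0-D3(BJ)/def2-SVP//B3LYP-D3(BJ)/def2-SVP moves the barrier, counted from the separated molecules, by 0.4 kcal/mol, which counts as about the same.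

One more name remains, on those very structures. The saddle point now stands at a 10.1 kcal/mol barrier in electronic energy above the separated molecules at ωB97X-D/def2-SVP//B3LYP-D3(BJ)/def2-SVP in the gas phase. For the whole step, the calculation has a reaction energy in electronic energy between the separate, relaxed molecules of the two sides at ωB97X-D/def2-SVP//B3LYP-D3(BJ)/def2-SVP in the gas phase that comes to -69.4 kcal/mol. And the shift this time? In electronic energy in the gas phase, the change from B3LYP-D3(BJ)/def2-SVP to ωB97X-D/def2-SVP//B3LYP-D3(BJ)/def2-SVP raises the barrier, counted from the separated molecules, by 3.1 kcal/mol. Outside that comparison, ωB97M-V/def2-TZVP, which benchmarks usually find more accurate, gives this step a barrier of 12.9 kcal/mol and a reaction energy of -61.8 kcal/mol on the same geometries.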